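Look with me at the structure you have in front of you: `CCOc1cc[c:11]([O:1][CH2:5][CH:12]=[CH2:3])[cH:8][cH:4]1`. O1 sits on the ring carbon C11 and carries the allyl chain: C5, then C12, then the terminal methylene C3. Next to C11 stands C8, a ring carbon with one hydrogen, and across the ring from C11 you find the ethoxy group. Walk along the atoms from C8 through C11, O1, C5 and C12 to C3, and you have a chain of six atoms.

What has to happen to that chain? C8-C3 forms and O1-C5 breaks. C11-O1 rises to a double bond, C5-C12 rises to a double bond, and C12-C3 drops to a single bond. In the ring, C8-C11 and C8-C4 each drop to a single bond. C8 ends up with four single bonds, to its hydrogen, C3, C11 and C4. You can follow all of this in `CCO[c:9]1[cH:4][cH:8][c:11]([O:1][CH2:5][CH:12]=[CH2:3])[cH:6][cH:2]1>>CCO[C:9]1=[CH:4][C@@H:8]([CH2:3][CH:12]=[CH2:5])[C:11](=[O:1])[CH:6]=[CH:2]1`. At the transition state, the six atoms O1, C5, C12, C3, C8 and C11 form a ring.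

Where is the fork, then? The bonds are the same on both paths, and the name is what differs: that ring passes either as a boat or as a chair. The boat path ends at `[CH2:5]=[CH:12][CH2:3][C@H:8]1[CH:4]=C(OCC)C=C[C:11]1=[O:1]` and the chair path at `[CH2:5]=[CH:12][CH2:3][C@@H:8]1[CH:4]=[C:9](OCC)[CH:2]=[CH:6][C:11]1=[O:1]`, drawn with opposite configurations at C8. These are mirror images, and the hand drawn is arbitrary: each path gives both. Two questions stay open. How far have the changing bonds come at each transition state? And how high is each barrier?

For the talk of bonds and atoms that comes next, the charges are IAO charges and the bond orders are of Wiberg's kind, in the IAO basis, at B3LYP-D3(BJ)/def2-SVP. Take the boat path. Its saddle point shows C8-C3 at 2.31 Å and O1-C5 at 2.23 Å at the boat transition state. Which of the two bonds has come further? O1-C5 is further along than C8-C3 at the boat transition state. Now the chair path. Here the optimised structure has C8-C3 at 2.22 Å and O1-C5 at 2.13 Å at the chair transition state, and at the chair transition state, O1-C5 is further along than C8-C3. Does either saddle point sit close to one end of its path? The transition state is central in both paths.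

Now the heights, and you need the ground rules for them: energies are given in electronic energy at ωB97M-V/def2-TZVP//B3LYP-D3(BJ)/def2-SVP in the gas phase, unless something else is named, and a barrier is counted from the reactant at its lowest located minimum. Both paths start from `C=CCOc1ccc(OCC)cc1`. In the calculation, going from the boat path to the chair path lowers the barrier in electronic energy above the reactant at its lowest located minimum at ωB97M-V/def2-TZVP//B3LYP-D3(BJ)/def2-SVP in the gas phase by 6.1 kcal/mol, from 44.1 kcal/mol to 38.0 kcal/mol. The chair path is favoured over the boat path, of the paths computed. For the energies from the geometry optimisations, the barrier in electronic energy above the reactant at its lowest located minimum at B3LYP-D3(BJ)/def2-SVP in the gas phase on the chair path, 32.1 kcal/mol, is lower than that on the boat path, 36.6 kcal/mol. And the products? The reaction energy in electronic energy between the separate, relaxed molecules of the two sides at ωB97M-V/def2-TZVP//B3LYP-D3(BJ)/def2-SVP in the gas phase on the boat path, 5.0 kcal/mol, and that on the chair path, 5.3 kcal/mol, are about the same. The small gap between them can only come from the conformers computed.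

Where do the two saddle points differ? Start with the charges: the two paths are about the same in the charge on C8, the charge on O1, the charge on C5 and the charge on C3, all at the transition state. Now the distances. For the forming bond, C8-C3 at the boat transition state, 2.31 Å, is longer than that bond at the chair transition state, 2.22 Å. For the breaking bond, O1-C5 at the chair transition state, 2.13 Å, is shorter than that bond at the boat transition state, 2.23 Å. Does the barrier go with the O1-C5 distance here?

In this pair the lower barrier in electronic energy above the reactant at its lowest located minimum at ωB97M-V/def2-TZVP//B3LYP-D3(BJ)/def2-SVP in the gas phase goes with the shorter O1-C5 distance at the transition state.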